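`O=C1CC[N+:2](=[CH2:1])[N-:9]1.C[CH:5]=[CH2:4]>>C[C@@H:5]1[CH2:1][N:2]2CCC(=O)[N:9]2[CH2:4]1`

`O=C1CC[N+:2](=[CH2:1])[N-:9]1.N#CC[CH:5]=[CH2:4]>>N#CC[C@@H:5]1[CH2:1][N:2]2CCC(=O)[N:9]2[CH2:4]1`

Read from left to right, both reactions drawn here are of one class: each is a 1,3-dipolar cycloaddition of an azomethine imine to an alkene.

One group separates the two structures: on C5 of the alkene, the methyl member carries methyl and the cyanomethyl member carries cyanomethyl. The alkene is propene in the methyl member and allyl cyanide in the cyanomethyl member. The other partner is identical in both. It is a five-membered ring of two nitrogens, two methylene carbons and a carbonyl carbon, with an exocyclic methylene on one nitrogen. N2 carries the positive charge and the double bond to the methylene carbon C1; N9 carries the negative charge and stands next to the carbonyl carbon. C4 is the terminal alkene carbon and C5 the inner one. In each member two bonds form, C1-C5 and N9-C4. C1-N2 drops to a single bond, C5-C4 drops to a single bond, and no bond breaks outright. The changed group stands directly on C5, an atom that gains a bond; in the cyanomethyl member its methylene joins the cyano group to C5. Each product is neutral and holds two five-membered rings that share a nitrogen-nitrogen bond. The new ring runs through C1, N2, N9, C4 and C5, and C5 is a stereocentre bearing the methyl or cyanomethyl group.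

The geometries come from B3LYP-D3(BJ)/def2-SVP for both levels; no lower barrier is named where the two lie within 1.0 kcal/mol; the barriers are given in electronic energy, in the gas phase; both members' barriers are counted from the separated molecules. Each member's transition state is the endo one; the exo paths are not compared here. At M06-2X/def2-TZVP, the methyl member has a barrier of 13.4 kcal/mol and the cyanomethyl member one of 10.7 kcal/mol: the two lie 2.7 kcal/mol apart, and the cyanomethyl member has the lower barrier. At ωB97M-V/def2-TZVP the barrier is 12.6 kcal/mol for the methyl member and 9.9 kcal/mol for the cyanomethyl member; the gap is 2.7 kcal/mol, and the lower barrier is the cyanomethyl member's. With the change of level the methyl member's barrier moves by -0.8 kcal/mol and the cyanomethyl member's by -0.8 kcal/mol: taken as the cyanomethyl member's barrier less the methyl member's, the gap is -2.7 kcal/mol before the change and after, the same to the tenth. For the 242 pairs counted in this class, which 267 reactions make up, by size, the median move is 0.7 kcal/mol for a barrier and 0.2 kcal/mol for a gap, and eight gaps of ten move by 0.4 kcal/mol or less; of the 189 pairs with a called gap at M06-2X/def2-TZVP the order is the same at ωB97M-V/def2-TZVP for 182, the other way round for none and too close to call for 7; this pair is one of those counted. If a further pair of this class is in question, the gap at ωB97M-V/def2-TZVP is usually found within 0.4 kcal/mol of the gap at M06-2X/def2-TZVP; against a gap's 0.2 kcal/mol, a barrier's own median move is 0.7 kcal/mol: twice as much or more; what is counted is what the change of level does to a pair's gap, not the error of either level. Here the gap moves by 0.0 kcal/mol, which is within the allowance of 0.4 kcal/mol; and the order stands: the lower barrier is the cyanomethyl member's at M06-2X/def2-TZVP and at ωB97M-V/def2-TZVP.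

How often such an estimate holds was counted on some computed cases of the class; for further cases it may hold less often.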